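Let us put the bond changes on the board and read everything else off them. The first reaction is `OC[C@H:3]1CC[O:10][CH2:6]1>>OC[CH2:3]CC[O+:10]=[CH-:6]`. C6-H6 breaks, C3-C6 breaks, and C3-H6 forms. We count two bonds that break and one that forms. In the same step O10-C6 rises to a double bond. The second reaction is `C[C:4]1([CH3:9])C[C:11](O)=[N:5][O:8]1>>C[C-:4]1C[C@@:11](O)([CH3:9])[N:5]=[O+:8]1`. C4-C9 breaks and C9-C11 forms, one of each. C11-N5 drops to a single bond, and the nitrogen-oxygen bond next to it is drawn double on the product side.

Now the molecules themselves. The first reaction starts from `OC[C@H:3]1CC[O:10][CH2:6]1`. It is a saturated five-membered ring with one oxygen and four carbons in it, and it carries a hydroxymethyl group on one ring carbon. That carbon is C3, a stereocentre, drawn with one hydrogen of its own. Its ring neighbour C6 is a methylene carbon, and C6 is bonded to the ring oxygen O10 on its other side. H6 is one of the two hydrogens on C6. We count nine carbon-hydrogen bonds and one oxygen-hydrogen bond in this molecule. H6 moves from C6 to the carbon next door, C3, while the bond between those two carbons is given up. At the saddle point C3, C6 and H6 make a three-membered ring, and O10 stands outside it. What remains is `OC[CH2:3]CC[O+:10]=[CH-:6]`, an open chain. The hydroxyl group sits at one end, four methylene carbons come next, C3 among them, then comes O10, and C6 is the far end. C3 now has two hydrogens, and its stereo mark is gone. C6 keeps one hydrogen and is drawn with a negative formal charge, O10 with a positive one, and the double bond runs between them.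

The second reaction starts from `C[C:4]1([CH3:9])C[C:11](O)=[N:5][O:8]1`. Here too the ring is five-membered, built from three carbons, one nitrogen and one oxygen. C4 carries two methyl groups, one of them C9, and is bonded to the ring oxygen O8. O8 is bonded to N5, N5 is doubly bonded to C11, and C11 bears a hydroxyl group. A ring methylene carbon links C11 back to C4. We count eight carbon-hydrogen bonds and one oxygen-hydrogen bond. The methyl group C9 leaves C4 and lands on C11, carrying its three hydrogens along. Every bond to hydrogen in this drawing has the same two atoms at its ends on both sides of the arrow. In `C[C-:4]1C[C@@:11](O)([CH3:9])[N:5]=[O+:8]1` the ring is still there. C11 has four different partners, the hydroxyl group, the methyl carbon C9, the ring methylene and N5, and is drawn as a new stereocentre. C4 keeps one methyl group and is drawn with a negative formal charge; O8 bears the positive one.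

We step back and set the drawings next to each other. Each starts from a five-membered ring with an oxygen in it and a hydroxyl group outside it, each contains five carbons, and each ends with a positive oxygen and a negative carbon drawn where neutral atoms stood at the start. In each, one group travels from one carbon to another. The first reaction opens its ring and erases a stereocentre; the second keeps its ring and writes a new one. The second has a ring nitrogen, the first an all-carbon chain beside its oxygens. The traveller is a hydrogen atom in the first reaction and a methyl group in the second, and the journey goes to the neighbouring carbon in the first and across a methylene carbon in the second.

Sorting the two by what travels and by how many molecules stand on each side of the arrow, one or more of the bonds that form or break in the first reaction end at a hydrogen atom, in the second reaction none does; both start from one molecule and end as one. The level is ωB97M-V/def2-TZVP on geometries from B3LYP-D3(BJ)/def2-SVP in the gas phase throughout; each barrier is counted from the minimum at the reactant end of the path. Zero-point and thermal terms come from a frequency calculation at B3LYP-D3(BJ)/def2-SVP, at 298.15 K. From electronic energy to free energy, the first reaction's barrier in kcal/mol reads 84.2 (electronic energy), 79.9 (zero-point energy added), 79.9 (enthalpy), 80.3 (free energy, harmonic, 1 atm), 80.0 (free energy, low modes after Grimme, 1 M). From electronic energy to free energy, the second reaction's barrier in kcal/mol reads 82.7 (electronic energy), 80.0 (zero-point energy added), 80.0 (enthalpy), 80.0 (free energy, harmonic, 1 atm), 79.8 (free energy, low modes after Grimme, 1 M). From 1 atm to 1 M neither free-energy barrier moves: in each reaction one species becomes one saddle point. The low modes' treatment after Grimme moves the first reaction's barrier by about -0.4 and the second's by about -0.2 kcal/mol in the last step, apart from the standard state.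

For the hydrogen shift from C6 to C3, the first reaction's zero-point step, -4.3 kcal/mol, lies between the first and the last tenth of the 830 reactions from one molecule, where a hydrogen goes from carbon to carbon: median -3.7, first and last tenth -5.2 and -2.7 kcal/mol. With the methyl shift from C4 to C11, the second reaction's zero-point step, -2.7 kcal/mol, lies between the first and the last tenth of the 5,257 reactions from one molecule with no hydrogen among the atoms whose bonds form or break: median -1.9, first and last tenth -3.3 and -0.8 kcal/mol. Side by side, hydrogen shift and methyl shift, adding zero-point energy moves the first reaction's barrier by -4.3 and the second reaction's by -2.7 kcal/mol: the first reaction's step is the lower by 1.6 kcal/mol. Now we take the bonds to hydrogen counted off the two starting drawings, hydroxyl groups included, and find that above 2,500 cm-1 the first reaction has ten modes in the reactant and nine at the saddle point, the second nine and nine; in both the first count equals the number of bonds to hydrogen atoms. With C6-H6 the bond to hydrogen that breaks in the ring opening, the modes above 2,500 cm-1 move the first reaction's barrier by -4.4 and the second's by -0.1 kcal/mol: the first reaction's part is the lower by 4.3 kcal/mol; all other modes together move the first's by +0.1 and the second's by -2.6 kcal/mol. Looking past our two drawings to other pairs, as in 79 of 100 pairs of this kind, the reaction with a hydrogen among the atoms whose bonds form or break has the lower zero-point step. The modes above 2,500 cm-1 are the stretches of the bonds to hydrogen; in the first reaction the hydrogen whose bond breaks has no such stretch at the saddle point, and that stretch's zero-point energy comes off the barrier. Back to ring opening and methyl shift as wholes, in electronic energy the first reaction's barrier is the higher by 1.5 kcal/mol; in free energy (low modes after Grimme, 1 M) the two lie within 1.0 kcal/mol of each other: the gap has closed to within that mark.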